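`Fc1c(F)c(F)c([N:2]=[N+:6]=[N-:8])c(F)c1F.C[C:1](C=O)=[CH2:7]`

On the azide, N2 carries the pentafluorophenyl ring, and N8 is the free end of the chain through N6. On the alkene, C1 bears a methyl group and a formyl group, while C7 is a bare methylene end. The step as drawn is `Fc1c(F)c(F)c([N:2]=[N+:6]=[N-:8])c(F)c1F.C[C:1](C=O)=[CH2:7]>>C[C@@:1]1(C=O)[N:8]=[N:6][N:2](c2c(F)c(F)c(F)c(F)c2F)[CH2:7]1`. Two new bonds form, N2-C7 and N8-C1, and the product holds a five-membered ring.

The step drawn here, read from left to right, is a 1,3-dipolar cycloaddition of an azide to an alkene.

What should the structures lead one to expect? The methyl and formyl groups on C1 were expected to raise the barrier above that of a bare terminal alkene. The forecaster reasoned that the fluorinated ring would partly make up for this by accelerating the azide. The forecaster argued that two strong sigma bonds would release energy as they replaced two pi systems. It reasoned that the quaternary center and the lost conjugation of the aldehyde would reduce that release.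

How high is the barrier in the calculation? The setting, unless another is named: electronic energy, ωB97M-V/def2-TZVP//B3LYP-D3(BJ)/def2-SVP, the gas phase, with a barrier measured from the separated molecules. The calculation finds a barrier of 18.4 kcal/mol at ωB97M-V/def2-TZVP//B3LYP-D3(BJ)/def2-SVP in the gas phase, in electronic energy, above the separated molecules. The blind forecast of 20.5 kcal/mol for the barrier in electronic energy above the separated molecules at ωB97M-V/def2-TZVP//B3LYP-D3(BJ)/def2-SVP in the gas phase turned out 2.1 kcal/mol too high.

What do the other kinds of energy make of the same saddle point? Zero-point energy comes in first and yields a barrier of 19.3 kcal/mol at ωB97M-V/def2-TZVP//B3LYP-D3(BJ)/def2-SVP in the gas phase, in electronic energy with zero-point energy, above the separated molecules. Next comes the heat taken up at constant pressure on the way to the saddle point. For this step the calculation has a barrier of 18.9 kcal/mol at ωB97M-V/def2-TZVP//B3LYP-D3(BJ)/def2-SVP in the gas phase, in enthalpy, above the separated molecules. Free energy brings a barrier of 32.0 kcal/mol at ωB97M-V/def2-TZVP//B3LYP-D3(BJ)/def2-SVP in the gas phase, in free energy (harmonic, 1 atm), above the separated molecules. Treating the low modes after Grimme brings a barrier of 33.2 kcal/mol at ωB97M-V/def2-TZVP//B3LYP-D3(BJ)/def2-SVP in the gas phase, in free energy (low modes after Grimme, 1 atm), above the separated molecules. The other standard state then brings a barrier of 31.3 kcal/mol at ωB97M-V/def2-TZVP//B3LYP-D3(BJ)/def2-SVP in the gas phase, in free energy (low modes after Grimme, 1 M), above the separated molecules, and for the harmonic treatment a barrier of 30.2 kcal/mol at ωB97M-V/def2-TZVP//B3LYP-D3(BJ)/def2-SVP in the gas phase, in free energy (harmonic, 1 M), above the separated molecules.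

What does the level of theory do? One set of structures, the saddle point and the minima on both sides as optimised at B3LYP-D3(BJ)/def2-SVP, gives a barrier in electronic energy above the separated molecules in the gas phase of 12.1 kcal/mol at B3LYP-D3(BJ)/def2-SVP, 10.9 kcal/mol at B3LYP-D3(BJ)/6-31G(d), 20.7 kcal/mol at ωB97X-D/def2-TZVP and 18.4 kcal/mol at ωB97M-V/def2-TZVP. The structures came from one level, and the others can be read against it. With B3LYP-D3(BJ)/def2-SVP as the reference, B3LYP-D3(BJ)/6-31G(d)//B3LYP-D3(BJ)/def2-SVP gives a barrier, counted from the separated molecules, that is 1.2 kcal/mol lower, in electronic energy in the gas phase. With B3LYP-D3(BJ)/def2-SVP as the reference, ωB97X-D/def2-TZVP//B3LYP-D3(BJ)/def2-SVP gives a barrier, counted from the separated molecules, that is 8.6 kcal/mol higher, in electronic energy in the gas phase.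

What does a surrounding medium do? Here the two models of each solvent stand side by side. The barrier, counted from the separated molecules, moves by 0.6 kcal/mol on the way from the gas phase into a conductor-like polarizable continuum model of toluene, at B3LYP-D3(BJ)/def2-SVP, in electronic energy: the two values count as about the same, and the barrier, counted from the separated molecules, moves by 0.9 kcal/mol on the way from the gas phase into the SMD (solvation model based on density) continuum model of toluene, at B3LYP-D3(BJ)/def2-SVP, in electronic energy: the two values count as about the same. For the other solvent, the barrier, counted from the separated molecules, rises by 1.2 kcal/mol on the way from the gas phase into a conductor-like polarizable continuum model of acetonitrile, at B3LYP-D3(BJ)/def2-SVP, in electronic energy, and the barrier, counted from the separated molecules, moves by 0.5 kcal/mol on the way from the gas phase into the SMD (solvation model based on density) continuum model of acetonitrile, at B3LYP-D3(BJ)/def2-SVP, in electronic energy: the two values count as about the same.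

Where does the step lead? The step shows a reaction energy of -23.0 kcal/mol at ωB97M-V/def2-TZVP//B3LYP-D3(BJ)/def2-SVP in the gas phase, in electronic energy, between the minima at the two ends of the path. The path also holds a reaction energy of -17.4 kcal/mol at B3LYP-D3(BJ)/def2-SVP in the gas phase, in electronic energy, between the minima at the two ends of the path. The calculation adds a reaction energy of -26.5 kcal/mol at ωB97M-V/def2-TZVP//B3LYP-D3(BJ)/def2-SVP in the gas phase, in electronic energy, between the separate, relaxed molecules of the two sides. The blind forecast of -27.0 kcal/mol for the reaction energy in electronic energy between the separate, relaxed molecules of the two sides at ωB97M-V/def2-TZVP//B3LYP-D3(BJ)/def2-SVP in the gas phase turned out 0.5 kcal/mol too low, which counts as a hit.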